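The propanoyl member is drawn as `CCC(=O)[CH2:2][c:9]1[n:3][o:4][c:6](=O)[o:7]1>>CCC(=O)[CH2:2][N:3]=[C:9]=[O:7].O=[C:6]=[O:4]`, and the cyanomethyl member as `N#CC[CH2:2][c:9]1[n:3][o:4][c:6](=O)[o:7]1>>N#CC[CH2:2][N:3]=[C:9]=[O:7].O=[C:6]=[O:4]`. Taken from left to right as drawn, each of the two reactions is a loss of carbon dioxide from a dioxazolone to an isocyanate (the Lossen type).

Both left-hand sides hold one molecule with a five-membered dioxazolone ring that bears a substituted methylene group. The ring consists of C9, N3, O4, C6 and O7; C6 carries a carbonyl oxygen outside the ring, and C9 is bonded to the methylene carbon C2. Both right-hand sides hold two molecules. One is an isocyanate, in which C2 is bonded to N3, N3 to C9 and C9 to O7. The other is carbon dioxide, built from C6, O4 and the carbonyl oxygen of C6. The bond changes are the same in both members. C2-N3 forms, and C2-C9, N3-O4 and C6-O7 break, which opens the ring. C9-O7 rises to a double bond, and O4-C6 rises to a double bond. The one group that is changed stands on C2: a propanoyl group in the propanoyl member, a cyanomethyl group in the cyanomethyl member. On each side it sits on C2, an atom whose bonds change. Its atom bonded to C2 is a carbonyl carbon in the propanoyl member and a methylene carbon in the cyanomethyl member.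

A reaction energy is, for both members, the difference between the separate, relaxed molecules of the two sides, left-hand side subtracted from right-hand side; which member has the lower, that is the more negative, reaction energy is said only for differences above 1.0 kcal/mol; neither the kind of energy nor the level changes: each number is an electronic reaction energy at B3LYP-D3(BJ)/def2-SVP; the four numbers rest on the structures optimised in the gas phase. The reaction energies in the gas phase are -41.7 kcal/mol (the propanoyl member) and -40.9 kcal/mol (the cyanomethyl member); neither is named as the lower, since 0.8 kcal/mol is too close to call. For the reaction energy in a conductor-like polarizable continuum model of toluene the calculation returns -41.0 kcal/mol for the propanoyl member and -39.9 kcal/mol for the cyanomethyl member: the propanoyl member is lower in reaction energy by 1.1 kcal/mol. The cyanomethyl member's reaction energy less the propanoyl member's equals the energy of an exchange on paper, in which the cyanomethyl member's reaction runs forwards and the propanoyl member's backwards. The step from the gas phase to the conductor-like model of toluene changes the reaction energy of the propanoyl member by +0.7 kcal/mol and that of the cyanomethyl member by +1.0 kcal/mol; with its sign, the difference is +0.8 kcal/mol before and +1.1 kcal/mol after the change, 0.3 kcal/mol apart. For 269 counted pairs from 190 reactions of the class, one reaction energy shifts by 0.6 kcal/mol and a pair's difference by 0.1 kcal/mol (median sizes); in eight pairs out of ten the difference changes by 0.3 kcal/mol at most; 104 pairs can be ranked in the gas phase, and in the conductor-like model of toluene the ranking is unchanged in 100, reversed in none and lost, as too close, in 4; this pair is one of the pairs counted for the class. Looking ahead to the next pair of this class, the difference in the conductor-like model of toluene can be put equal to the one in the gas phase, a rule that is off by 0.3 kcal/mol or less eight times out of ten; the lower member stays the lower in 100 of 104 pairs that can be ranked; single reaction energies are shifted at least twice as much, 0.6 kcal/mol against 0.1 kcal/mol in the median; whether the continuum model is right in itself, these counts do not say. This pair: a change of 0.3 kcal/mol in the difference, within the 0.3 kcal/mol that covers eight pairs in ten; the call is too close in the gas phase; in the conductor-like model of toluene the lower reaction energy belongs to the propanoyl member.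

How often such an estimate holds was counted on some computed cases of the class; for further cases it may hold less often.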